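Look at the two ethers on the board, `CC(C)/[CH:7]=[CH:9]\[O:2][CH2:1]/[CH:4]=[CH:8]/C` and `CO/[CH:7]=[CH:9]\[O:2][CH2:1]/[CH:4]=[CH:8]/C`. What differs between them? One group, the one on C7: isopropyl in the first, methoxy in the second. The rest of the chain is identical. C7 is double-bonded to C9, C9 carries O2, O2 carries C1, C1 is joined to C4, and C4 is double-bonded to C8, which bears a methyl group.

Where does the change sit relative to the reacting atoms? Right on one of them. C7-C8 forms and O2-C1 breaks. C9-O2 rises to a double bond and C1-C4 rises to a double bond, while C7-C9 drops to a single bond and C4-C8 drops to a single bond. The reacting atoms form a ring of six atoms, a boat at the transition state.

What would you forecast from the drawings alone? The forecaster reasoned that the branched isopropyl group would press on the allyl fragment and the ether oxygen during the approach of C7 to C8, and that this contact should raise the barrier. The forecaster argued that the slender methoxy group would add little in the boat, and that its lone-pair donation should help the transition state more than the reactant. The forecaster concluded that the methoxy member would have the lower barrier, and it guessed a size for the gap.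

Unless something else is named, an energy here is an electronic energy at ωB97M-V/def2-TZVP on geometries from B3LYP-D3(BJ)/def2-SVP in the gas phase, and a barrier is counted from the reactant at its lowest located minimum. On the order of the two members, the blind forecast that the methoxy member would have the lower barrier holds: the barrier in electronic energy above the reactant at its lowest located minimum at ωB97M-V/def2-TZVP//B3LYP-D3(BJ)/def2-SVP in the gas phase for the isopropyl member, 36.0 kcal/mol, is higher than that for the methoxy member, 33.8 kcal/mol. The blind forecast of 2.0 kcal/mol for the gap by which the methoxy member would lie below the other, both barriers taken in electronic energy above the reactant at its lowest located minimum at ωB97M-V/def2-TZVP//B3LYP-D3(BJ)/def2-SVP in the gas phase, came out 0.2 kcal/mol too small, which counts as a hit. Side by side, the barrier in electronic energy above the reactant at its lowest located minimum at ωB97M-V/def2-TZVP//B3LYP-D3(BJ)/def2-SVP in the gas phase of the isopropyl member lies 2.2 kcal/mol above that of the methoxy member.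

Now the transition states. The bond orders are of Wiberg's kind, in the IAO basis and the charges are IAO charges, at B3LYP-D3(BJ)/def2-SVP. You start with the new bond at C7: how does C7-C8 stand against O2-C1? O2-C1 is further along than C7-C8 at the transition state of the methoxy member, and at the transition state of the isopropyl member, C7-C8 is less advanced than O2-C1. How evenly do the bonds change? The synchronicity at the transition state of the methoxy member, 0.51, is smaller than that at the transition state of the isopropyl member, 0.58. The two members are about the same in the mean share of their change in bond order that the two forming and breaking bonds have made and the charge on O2, all at the transition state, and the transition state is central in both members.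

What charge does the carbon bearing the group carry? The charge on C7 at the transition state of the methoxy member, 0.03 e, is more positive than that at the transition state of the isopropyl member, -0.18 e. Then go to the carbon of the breaking bond: the charge on C1 at the transition state of the isopropyl member, -0.14 e, is more positive than that at the transition state of the methoxy member, -0.17 e.

Where does the step end? The reaction energy in electronic energy between the separate, relaxed molecules of the two sides at ωB97M-V/def2-TZVP//B3LYP-D3(BJ)/def2-SVP in the gas phase for the methoxy member, -18.5 kcal/mol, is lower than that for the isopropyl member, -14.5 kcal/mol. One look back at the barriers on the geometries' own footing: the barrier in electronic energy above the reactant at its lowest located minimum at B3LYP-D3(BJ)/def2-SVP in the gas phase for the isopropyl member, 29.5 kcal/mol, is higher than that for the methoxy member, 25.7 kcal/mol.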